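Start with the groups on the reacting atoms, and read them off the drawing: `COc1ccc([N:8]=[N+:3]=[N-:1])cc1.N#C/[CH:5]=[CH:2]/C#N>>COc1ccc([N:8]2[N:3]=[N:1][C@@H:2](C#N)[C@@H:5]2C#N)cc1`. On the left you have a chain of three nitrogens, N8, N3 and N1. What sits on N8? A benzene ring, and that ring carries a methoxy group at the position opposite N8. N3 stands in the middle of the chain, and N1 stands at its open end and carries no group. On the right, what sits on C5 and C2? Each of these carbons carries one hydrogen and one cyano group, and a double bond joins the two. As drawn, from left to right, this step is a 1,3-dipolar cycloaddition of an azide to an alkene.

Now set the two sides against each other. Two bonds form: N8-C5 and N1-C2. C5-C2 drops to a single bond, and so does N8-N3. The product as drawn holds a five-membered ring of three nitrogens and two carbons, and each of those carbons still bears its cyano group.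

The saddle point and the minima on both sides were optimised at B3LYP-D3(BJ)/def2-SVP. Every other level in this case is a single point on those geometries. So what do you ask of this one step? How far does its barrier differ from level to level? And how far does its reaction energy?

What follows is electronic energy at B3LYP-D3(BJ)/def2-SVP in the gas phase, with each barrier counted from the separated molecules, wherever nothing else is named.

Begin with the level whose name differs from the geometry's own in the basis set alone. Going from B3LYP-D3(BJ)/def2-SVP to B3LYP-D3(BJ)/6-31G(d)//B3LYP-D3(BJ)/def2-SVP, in electronic energy in the gas phase, lowers the barrier, counted from the separated molecules, by 1.6 kcal/mol. Next come the two levels with another name in both parts. Take the first of them. Going from B3LYP-D3(BJ)/def2-SVP to ωB97M-V/def2-TZVP//B3LYP-D3(BJ)/def2-SVP, in electronic energy in the gas phase, raises the barrier, counted from the separated molecules, by 4.4 kcal/mol. And the other one? Going from B3LYP-D3(BJ)/def2-SVP to ωB97X-D/6-311+G(d,p)//B3LYP-D3(BJ)/def2-SVP, in electronic energy in the gas phase, raises the barrier, counted from the separated molecules, by 4.1 kcal/mol.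

So how high is the barrier at each level? Your starting number, from the geometry's own level, is a barrier of 12.2 kcal/mol at B3LYP-D3(BJ)/def2-SVP in the gas phase, in electronic energy, above the separated molecules. Then comes a barrier of 10.6 kcal/mol at B3LYP-D3(BJ)/6-31G(d)//B3LYP-D3(BJ)/def2-SVP in the gas phase, in electronic energy, above the separated molecules. The third level brings a barrier of 16.6 kcal/mol at ωB97M-V/def2-TZVP//B3LYP-D3(BJ)/def2-SVP in the gas phase, in electronic energy, above the separated molecules. The fourth brings a barrier of 16.3 kcal/mol at ωB97X-D/6-311+G(d,p)//B3LYP-D3(BJ)/def2-SVP in the gas phase, in electronic energy, above the separated molecules.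

Now turn to the other end of the path, where the five-membered ring stands closed, and go through the levels in the same order. The calculation gives a -16.2 kcal/mol reaction energy at B3LYP-D3(BJ)/def2-SVP in the gas phase, in electronic energy, between the separate, relaxed molecules of the two sides. Then comes a -17.4 kcal/mol reaction energy at B3LYP-D3(BJ)/6-31G(d)//B3LYP-D3(BJ)/def2-SVP in the gas phase, in electronic energy, between the separate, relaxed molecules of the two sides. The third level brings a -21.3 kcal/mol reaction energy at ωB97M-V/def2-TZVP//B3LYP-D3(BJ)/def2-SVP in the gas phase, in electronic energy, between the separate, relaxed molecules of the two sides. The fourth brings a -20.6 kcal/mol reaction energy at ωB97X-D/6-311+G(d,p)//B3LYP-D3(BJ)/def2-SVP in the gas phase, in electronic energy, between the separate, relaxed molecules of the two sides.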